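Which bonds change in the step `C[CH:2]=[N+:3]=[N-:6].C/[N:8]=[CH:4]/CCC#N>>C[C@@H:2]1[N:3]=[N:6][N:8](C)[C@@H:4]1CCC#N`, and what stands at its reacting atoms on each side? The step drawn here, read from left to right, is a 1,3-dipolar cycloaddition of a diazo compound to an imine. Two bonds have to be made, C2-C4 and N6-N8, and no pair of bonded atoms comes apart: C2-N3 drops to a single bond, and C4-N8 drops to a single bond. The left side holds two molecules. One is diazoethane, `C[CH:2]=[N+:3]=[N-:6]`, a chain of C2, N3 and N6 with a formal positive charge on N3 and a formal negative charge on the terminal nitrogen N6. Besides N3, C2 carries a methyl group and one hydrogen. The other is an imine, `C/[N:8]=[CH:4]/CCC#N`, whose nitrogen N8 carries a methyl group and is doubly bonded to C4. C4 carries one hydrogen and a cyanoethyl group, a two-carbon chain ending in the cyano group. The right side holds one molecule, the triazoline `C[C@@H:2]1[N:3]=[N:6][N:8](C)[C@@H:4]1CCC#N`, a ring of five atoms running C2, N3, N6, N8, C4. This product carries no formal charge. C2 and C4 are neighbours in that ring, and each is drawn as a stereocentre with a defined configuration. All energies are electronic energies in the gas phase; one set of geometries, optimised at B3LYP-D3(BJ)/def2-SVP, serves both levels; each reaction energy is taken between the separate, relaxed molecules of the two sides. From B3LYP-D3(BJ)/def2-SVP to B3LYP-D3(BJ)/def2-TZVP this step's reaction energy goes from -25.5 kcal/mol to -20.5 kcal/mol: the reaction energy shifts by +5.0 kcal/mol. Within the class, over 68 counted steps, the median shift is +6.8 kcal/mol and eight of ten fall between +5.6 kcal/mol and +8.4 kcal/mol; among those counted, this step lies under that span. For a further step in this class, the class's rule gives that step's reaction energy at B3LYP-D3(BJ)/def2-TZVP as the one at B3LYP-D3(BJ)/def2-SVP plus 6.8 kcal/mol; 1.6 kcal/mol is the margin (how far that span reaches from its median); the margin is on the shift between the two levels alone, not on how accurate either level is. Applied to this step, the rule turns -25.5 kcal/mol into -18.7 kcal/mol (plus 6.8 kcal/mol), where B3LYP-D3(BJ)/def2-TZVP gives -20.5 kcal/mol, a gap of 1.8 kcal/mol, outside the margin. B3LYP-D3(BJ)/def2-TZVP puts this step's reaction energy too high: on the same geometries ωB97M-V/def2-TZVP gives -29.2 kcal/mol.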